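`C/[CH:7]=[N+:2](/C)[O-:5].[CH2:6]=[CH2:3]`

Two bonds have to be made: C7-C6 forms and O5-C3 forms. They join `C/[CH:7]=[N+:2](/C)[O-:5]` to `[CH2:6]=[CH2:3]` and give `C[C@H:7]1[N:2](C)[O:5][CH2:3][CH2:6]1`. In the drawn structures of the starting molecules, C7 is doubly bonded to N2, N2 carries a formal positive charge and O5 a formal negative one, and C6 and C3 are the two methylene ends of a double bond. In the product both formal charges are gone. C7-N2 drops to a single bond, and C6-C3 drops to a single bond. No bond of the drawn structures breaks altogether, so the two molecules become one. At the saddle point the reacting atoms C7, N2, O5, C3 and C6 form a ring of five atoms.

The saddle point and the minima on both sides were optimised at B3LYP-D3(BJ)/def2-SVP in the gas phase. The two other levels are single points on those geometries. How high is the climb to this saddle point? How far does that number move when the same set of structures is evaluated at another level, and in which direction does each change go?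

A convention comes before any number: unless something else is named, an energy here is an electronic energy at B3LYP-D3(BJ)/def2-SVP in the gas phase, and a barrier is counted from the separated molecules.

The shifts are taken from the geometry's own level, with the basis set kept the same to begin with. The calculation gives that in electronic energy in the gas phase, the change from B3LYP-D3(BJ)/def2-SVP to M06-2X/def2-SVP//B3LYP-D3(BJ)/def2-SVP raises the barrier, counted from the separated molecules, by 1.9 kcal/mol. Next comes the level that differs from the geometry's own in the basis set as well. There the calculation gives that in electronic energy in the gas phase, the change from B3LYP-D3(BJ)/def2-SVP to M06-2X/def2-TZVP//B3LYP-D3(BJ)/def2-SVP raises the barrier, counted from the separated molecules, by 5.5 kcal/mol.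

The barriers themselves stand in the same order of levels. By the calculation, the barrier in electronic energy above the separated molecules in the gas phase, always with the saddle point and the minima on both sides as optimised at B3LYP-D3(BJ)/def2-SVP, comes to 9.3 kcal/mol at B3LYP-D3(BJ)/def2-SVP, 11.2 kcal/mol at M06-2X/def2-SVP and 14.8 kcal/mol at M06-2X/def2-TZVP.

What of the energy set free once both new bonds are closed? For the geometry's own level the calculation gives a reaction energy in electronic energy between the separate, relaxed molecules of the two sides at B3LYP-D3(BJ)/def2-SVP in the gas phase that comes to -30.0 kcal/mol. The second level in the order yields a reaction energy in electronic energy between the separate, relaxed molecules of the two sides at M06-2X/def2-SVP//B3LYP-D3(BJ)/def2-SVP in the gas phase that comes to -37.1 kcal/mol. The third level yields a reaction energy in electronic energy between the separate, relaxed molecules of the two sides at M06-2X/def2-TZVP//B3LYP-D3(BJ)/def2-SVP in the gas phase that comes to -32.2 kcal/mol.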